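Put yourself where the forecaster stood: you have the drawn structures and the list of bonds that change, and you have no number of any kind. What can you read from that? Here is the step: `N(S(C)(=O)=O)c1[c:7]([CH:8]=[CH2:2])cc(CNC(CCc2ccc(C(C)(C)C)cc2)=S)cc1.[CH:6]1CCCCC1>>c1cc(CNC(CCc2ccc(C(C)(C)C)cc2)=S)c[c:7]([CH:8][CH2:2][CH:6]2CCCCC2)c1NS(C)(=O)=O`. The change drawn is an attack of a carbon radical on the unsubstituted end of a vinyl arene. Look at the labels. C2 is the methylene end of the vinyl group, C8 is its other carbon, C7 is the ring carbon that bears it, and C6 is the radical carbon of the cyclohexyl ring. C2-C6 forms, and C2-C8 turns into a single bond.

What would somebody make of this with no computer at hand? The forecaster reasoned that the new radical at C8 would be benzylic and stabilised by the ring. It concluded that the step should give off energy. The forecaster expected an early transition state, with the forming bond still long. Attack at the terminal carbon should avoid most repulsion, and polar effects should be modest and slightly favourable. The forecaster thought the neighbouring sulfonamide group might twist the vinyl group a little, at a slight cost in energy.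

And the barrier? The large substrate should offer dispersion contact to the cyclohexyl ring. Partners in contact would lie below separated species, and part of that gain would be lost at the tightly oriented transition state. The forecaster argued that this loss would add to the climb. For the forming bond, the early character should give a distance a little above the one usual for alkyl radicals adding to conjugated alkenes.

Now to the calculation. For everything below, gas-phase electronic energy is meant, measured from the complex of both partners. Both geometries and energies were taken from a neural network potential, OrbMol v2.

How high is the climb? You are looking at a barrier that comes to 4.4 kcal/mol. The blind forecast of 7.0 kcal/mol for the barrier came out 2.6 kcal/mol too high. And the energy of the whole step? Next comes a reaction energy of -32.5 kcal/mol from start to end of the path. Just one starting arrangement and conformer of the partners was followed.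

What about the bonds? Take the old double bond, where you find C2-C8 measuring 1.33 Å at the reactant end of the path, a C2-C8 distance of 1.35 Å in the transition state and a C2-C8 distance of 1.49 Å at the product end. The bond from C8 into the ring shows C8-C7 at 1.48 Å at the reactant end of the path, a C8-C7 distance of 1.46 Å at the saddle point and a C8-C7 distance of 1.41 Å in the path's last minimum. Now the new bond itself: the optimised structures have a C2-C6 distance of 1.54 Å at the product end of the path and a C2-C6 distance of 2.38 Å at the saddle point. The guess of 2.30 Å for C2-C6 lay 0.08 Å too short. The potential imitates ωB97M-V with def2-TZVPD.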